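Start with the drawing, `COCC(=O)[N:2]=[S@@:1](c1ccccc1)[CH2:8][CH3:9]>>[CH2:9]=[CH2:8].COCC(=O)[NH:2][S:1]c1ccccc1`, and look at what sits on the reacting atoms. On the left, S1 carries a phenyl ring, an ethyl group made of C8 and C9, and N2, and N2 in turn carries an acyl group whose carbonyl carbon bears a methoxymethyl group. The step drawn here, read from left to right, is a syn elimination of a sulfilimine over five centres, the nitrogen taking the beta hydrogen, giving an alkene and a sulfenamide. Which atoms change partners? C8 is the methylene carbon bonded to S1, and C9 is the methyl carbon that holds H9. N2 has no hydrogen in the reactant. The H9-C9 bond breaks and H9 passes to N2, where the H9-N2 bond forms. The C8-S1 bond breaks as well. How many bonds is that? One forms and two break. And what of the two carbons? C9-C8 rises to a double bond, and this pair of carbons comes away as ethene, `[CH2:9]=[CH2:8]`. What remains on the other side? The sulfenamide `COCC(=O)[NH:2][S:1]c1ccccc1`, in which N2 holds the former H9, the acyl group and S1. The sulfur-nitrogen bond, drawn double on the left, is drawn single on the right. S1 bears a stereo mark in the reactant and none in the sulfenamide.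

Each barrier stands above the reactant at its lowest located minimum; barriers are told in electronic energy, at B3LYP-D3(BJ)/def2-SVP; the structures are the gas-phase ones throughout, and a solvent model is laid on them in single-point calculations. This step's barrier is 23.8 kcal/mol in the gas phase and 24.4 kcal/mol in a conductor-like polarizable continuum model of toluene, a shift of +0.6 kcal/mol with the change of medium. Taking the 75 counted steps of the class together, the barrier shifts by a median of +1.7 kcal/mol, in eight of ten steps by +0.7 kcal/mol to +2.5 kcal/mol; this step belongs to those counted and lies below that span. For a further step that belongs to this class, its barrier in the gas phase plus 1.7 kcal/mol stands for the one in the conductor-like model of toluene; the margin that goes with the estimate is 1.0 kcal/mol, the span's greatest distance from the median; the margin tells how well the one medium's barrier can stand in for the other's, nothing on the continuum model's accuracy; the margin of this class is larger than half of its median shift (1.0 kcal/mol against 1.7 kcal/mol): in eight of ten counted steps the barrier shifts the same way, by +0.7 kcal/mol at one end and +2.5 kcal/mol at the other. For the step at hand, 23.8 kcal/mol plus 1.7 kcal/mol gives 25.5 kcal/mol, beside 24.4 kcal/mol computed in the conductor-like model of toluene, so that 1.1 kcal/mol lies between the two, outside the margin; had nothing been added, only 0.6 kcal/mol would lie between the two: this step is served better without the rule. This step's gas-phase barrier is better taken from ωB97M-V/def2-TZVP, which on the same geometries gives 34.2 kcal/mol.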